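`CO[C@@H:6]1[C:2](=O)[CH:4]=[C:8]1O[Si](C)(C)C>>CO/[CH:6]=[C:8](/O[Si](C)(C)C)[CH:4]=[C:2]=O`

`CO[C@H:6]1[C:2](=O)[CH:4]=[C:8]1c1ccc(C(C)=O)cc1>>CO/[CH:6]=[C:8](/c1ccc(C(C)=O)cc1)[CH:4]=[C:2]=O`

Each of the two reactions drawn here, read from left to right, is an electrocyclic ring opening of a cyclobutenone to a vinylketene.

The trimethylsiloxy member and the 4-acetylphenyl member share one four-membered carbon ring, a cyclobutenone, and in both the ring carries a methoxy group on its one saturated carbon. Around the ring the atoms run C6, C2, C4, C8: C6 bears the methoxy group and a hydrogen, C2 is the ketone carbon, C4 bears a hydrogen, and C4 and C8 are joined by the ring's double bond. In both reactions one bond breaks, C2-C6, and no new bond forms. C2-C4 rises to a double bond, and C2 ends with double bonds to C4 and to its oxygen. C8-C6 rises to a double bond, and C4-C8 drops to a single bond. The one group that is changed stands on C8. In the trimethylsiloxy member it is bonded to C8 through oxygen, and that oxygen carries a silicon with three methyl groups. In the 4-acetylphenyl member a benzene ring is bonded to C8 through carbon, with an acetyl group at the ring position opposite. C8 is no end of the bond that breaks; it is bonded directly to C6, one end of that bond. Each product is an open-chain vinylketene, with the methoxy group on C6 at the vinyl end and the varied group on C8.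

No structure is optimised anew for either level: the geometries are those of B3LYP-D3(BJ)/def2-SVP; for either member a barrier is the height above the reactant at its lowest located minimum; the kind of energy and the medium stay the same throughout: electronic energy, in the gas phase; a gap is called only where it is larger than 1.0 kcal/mol.

At B3LYP/def2-SVP one finds a barrier of 35.8 kcal/mol for the trimethylsiloxy member and of 33.3 kcal/mol for the 4-acetylphenyl member; the gap is 2.5 kcal/mol, and the lower barrier is the 4-acetylphenyl member's.

The trimethylsiloxy member comes to a barrier of 35.2 kcal/mol at B3LYP-D3(BJ)/def2-SVP, the 4-acetylphenyl member to one of 33.0 kcal/mol; between the two lies a gap of 2.2 kcal/mol, the 4-acetylphenyl member being the lower.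

The barriers move by -0.6 kcal/mol for the trimethylsiloxy member and by -0.3 kcal/mol for the 4-acetylphenyl member between B3LYP/def2-SVP and B3LYP-D3(BJ)/def2-SVP; the gap, the 4-acetylphenyl member's barrier less the trimethylsiloxy member's, goes from -2.5 kcal/mol to -2.2 kcal/mol: a move of 0.3 kcal/mol.

Across 350 counted pairs of 307 reactions in this class, 0.6 kcal/mol is the median size of a barrier's move and 0.3 kcal/mol that of a gap's; eight of ten gaps move by 0.7 kcal/mol or less; where the gap is called at B3LYP/def2-SVP, in 221 pairs, the order holds at B3LYP-D3(BJ)/def2-SVP in 211, turns in none and is too close to call in 10; this pair is among those counted.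

Should a further pair of this class come up, the gap at B3LYP/def2-SVP carries over to B3LYP-D3(BJ)/def2-SVP as it is, within 0.7 kcal/mol in eight cases of ten; a single barrier is another matter: its median move, 0.6 kcal/mol, is at least twice the gap's, 0.3 kcal/mol; none of these numbers says how accurate either level is.

For this pair the gap's move is 0.3 kcal/mol: within the 0.7 kcal/mol of eight in ten; the order of the two holds, with the 4-acetylphenyl member the lower at B3LYP/def2-SVP as at B3LYP-D3(BJ)/def2-SVP.

How often such an estimate holds was counted on some computed cases of the class; for further cases it may hold less often.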